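`C[Si:4](C)(C)[C@H:1]1[CH:2]=[CH:3][C:6](c2ccco2)=[CH:5]1`

A: A trimethylsilyl group sits on C1 of a five-membered carbon ring, and C1 also bears one hydrogen. C1 has two ring neighbours: C2, doubly bonded to C3, and C5, doubly bonded to C6. C6 carries a furan ring, joined through its carbon next to the oxygen. The step as drawn is `C[Si:4](C)(C)[C@H:1]1[CH:2]=[CH:3][C:6](c2ccco2)=[CH:5]1>>C[Si:4](C)(C)[C@@H:2]1[CH:1]=[CH:5][C:6](c2ccco2)=[CH:3]1`.

B: What has to change between the two sides?

A: Si4-C2 forms and Si4-C1 breaks. C1-C5 and C3-C6 rise to double bonds, and C2-C3 and C6-C5 drop to single bonds. The furan ring stays on C6 on both sides.

B: Name the step.

A: The step drawn here, read from left to right, is a [1,5]-sigmatropic shift of a silyl group around a cyclopentadiene ring.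

B: What would one expect from the structures alone?

A: The forecaster reasoned that the double bond from C6 would be conjugated with the furan ring on both sides. That should leave reactant and product nearly equal in energy. A nearly thermoneutral shift should put its transition state midway between them. The forecaster expected Si4-C1 and Si4-C2 to change in concert. It reasoned that no intermediate and no hidden second stage would appear on the path.

B: And the height of the climb?

A: The forecaster pictured silicon bridging C1 and C2 over a delocalized ring. It thought the furan ring would anchor that pi density slightly and make the climb a bit harder.

B: Then to the calculation. What is it built on?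

A: The level is B3LYP-D3(BJ)/def2-SVP in the gas phase and the energies are given in electronic energy, unless something else is named; a barrier is counted from the minimum at the reactant end of the path. Bond orders are Wiberg bond orders in the IAO basis.

B: Where do Si4-C2 and Si4-C1 stand on the climb?

A: In the calculation, at 24% of the stretch of the path in which the bonds change the electronic energy at B3LYP-D3(BJ)/def2-SVP in the gas phase is 9.6 kcal/mol above the minimum at the reactant end of the path, with Si4-C2 at 2.45 Å (bond order 0.14), Si4-C1 at 2.03 Å (0.62).

B: Where does the transition state lie?

A: The transition state lies at 50% of the stretch of the path in which the bonds change. The blind forecast that the transition state would be central holds: judged by how far the bond changes have come, the transition state is central.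

B: How high is it?

A: The climb comes out as a barrier of 14.7 kcal/mol in electronic energy above the minimum at the reactant end of the path at B3LYP-D3(BJ)/def2-SVP in the gas phase. Beside it stands a barrier of 13.2 kcal/mol in electronic energy above the minimum at the reactant end of the path at ωB97M-V/def2-TZVP//B3LYP-D3(BJ)/def2-SVP in the gas phase. The blind forecast of 16.0 kcal/mol for the barrier in electronic energy above the minimum at the reactant end of the path at B3LYP-D3(BJ)/def2-SVP in the gas phase was 1.3 kcal/mol too high, which counts as a hit.

B: Do Si4-C1 and Si4-C2 change together or one after the other?

A: The blind forecast that the two bonds would change together along the path holds: along the path Si4-C1 and Si4-C2 change together. Si4-C1 is half changed at 49% of the stretch of the path in which the bonds change, and Si4-C2 is half changed at 51% of that stretch.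

B: And the shape of the path as a whole?

A: The blind forecast that the path would run in one stage holds: along the path the bonds change in one stage.

B: Which distances do Si4-C2 and Si4-C1 reach on the way down?

A: At 98% of the stretch of the path in which the bonds change the electronic energy at B3LYP-D3(BJ)/def2-SVP in the gas phase is 4.0 kcal/mol above the minimum at the reactant end of the path, with Si4-C2 at 1.97 Å (bond order 0.70), Si4-C1 at 2.63 Å (0.06). The point at 98% of that stretch is not the path's end: its energy stands 4.6 kcal/mol above the minimum at the product end of the path. The calculation finds a reaction energy of -0.6 kcal/mol in electronic energy between the minima at the two ends of the path at B3LYP-D3(BJ)/def2-SVP in the gas phase.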